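How high is the barrier of this step, and which of the numbers quoted for it should I call the barrier?

Start with the groups as drawn: `C[S:4]C.C1CC[CH:3]([Cl:9])C1>>C[S+:4](C)[CH:3]1CCCC1.[Cl-:9]`. S4 carries two methyl groups. C3 carries Cl9 and one hydrogen, and its two ring neighbours are methylene groups. The ring of `[Cl:9][CH:3]1CCCC1` has five carbon atoms. The left side is neutral, while the right side has a positive charge on S4 and a chloride anion. The new bond S4-C3 forms and C3-Cl9 breaks.

The step drawn here, read from left to right, is a bimolecular alkylation of a sulfide by an alkyl halide to a sulfonium salt.

Now let us see what one could reason from the structures alone. The forecaster reasoned that the sulfur of a sulfide would be only a moderately strong nucleophile. It thought the two ring methylene groups beside C3 would stand in the way of the incoming sulfur. The forecaster judged chloride a decent leaving group but not an excellent one. It expected these features to push the barrier up. The forecaster assumed that the continuum would lower the barrier, but it thought that the cost of a sulfonium center on that carbon would remain. For the end of the step the forecaster reasoned that splitting two neutral molecules into separated ions would cost energy. It thought the new carbon-sulfur bond would be weaker than the carbon-chlorine bond that is lost. It expected the step to be uphill.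

Now to the height, and to what a number here means. The level is ωB97M-V/def2-TZVP//B3LYP-D3(BJ)/ma-def2-SVP (with p functions on hydrogen) in a conductor-like polarizable continuum model of acetonitrile and the energies are given in electronic energy, unless something else is named; a barrier is counted from the separated molecules; the geometries were optimised in that medium too. The calculation finds a 21.5 kcal/mol barrier in electronic energy above the separated molecules at ωB97M-V/def2-TZVP//B3LYP-D3(BJ)/ma-def2-SVP (with p functions on hydrogen) in a conductor-like polarizable continuum model of acetonitrile. On this height, the blind forecast of 30.0 kcal/mol for the barrier in electronic energy above the separated molecules at ωB97M-V/def2-TZVP//B3LYP-D3(BJ)/ma-def2-SVP (with p functions on hydrogen) in a conductor-like polarizable continuum model of acetonitrile was 8.5 kcal/mol too high.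

Your second question starts from that electronic value. First on the ladder of kinds stands a 21.0 kcal/mol barrier in electronic energy with zero-point energy above the separated molecules at ωB97M-V/def2-TZVP//B3LYP-D3(BJ)/ma-def2-SVP (with p functions on hydrogen) in a conductor-like polarizable continuum model of acetonitrile. Then comes a 21.4 kcal/mol barrier in enthalpy above the separated molecules at ωB97M-V/def2-TZVP//B3LYP-D3(BJ)/ma-def2-SVP (with p functions on hydrogen) in a conductor-like polarizable continuum model of acetonitrile. Next stands a 30.9 kcal/mol barrier in free energy (harmonic, 1 atm) above the separated molecules at ωB97M-V/def2-TZVP//B3LYP-D3(BJ)/ma-def2-SVP (with p functions on hydrogen) in a conductor-like polarizable continuum model of acetonitrile. A different treatment of the low modes gives a 32.2 kcal/mol barrier in free energy (low modes after Grimme, 1 atm) above the separated molecules at ωB97M-V/def2-TZVP//B3LYP-D3(BJ)/ma-def2-SVP (with p functions on hydrogen) in a conductor-like polarizable continuum model of acetonitrile.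

The standard state of a free energy is the reference concentration or pressure assigned to every dissolved species when its free energy is counted. Changing that reference gives a 29.0 kcal/mol barrier in free energy (harmonic, 1 M) above the separated molecules at ωB97M-V/def2-TZVP//B3LYP-D3(BJ)/ma-def2-SVP (with p functions on hydrogen) in a conductor-like polarizable continuum model of acetonitrile. With the other low-mode treatment, the new reference gives a 30.3 kcal/mol barrier in free energy (low modes after Grimme, 1 M) above the separated molecules at ωB97M-V/def2-TZVP//B3LYP-D3(BJ)/ma-def2-SVP (with p functions on hydrogen) in a conductor-like polarizable continuum model of acetonitrile.

Every one of these counts began at the separated molecules. The two partners also form a complex, and this minimum at the reactant end of the path is a starting point of its own. That zero gives a 24.4 kcal/mol barrier in electronic energy above the complex of the two partners at ωB97M-V/def2-TZVP//B3LYP-D3(BJ)/ma-def2-SVP (with p functions on hydrogen) in a conductor-like polarizable continuum model of acetonitrile. Its free-energy counterpart is a 24.3 kcal/mol barrier in free energy (harmonic, 1 atm) above the complex of the two partners at ωB97M-V/def2-TZVP//B3LYP-D3(BJ)/ma-def2-SVP (with p functions on hydrogen) in a conductor-like polarizable continuum model of acetonitrile.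

How far apart the two zeros lie is a question of its own. Counted from the complex of the two partners the barrier in electronic energy at B3LYP-D3(BJ)/ma-def2-SVP (with p functions on hydrogen) in a conductor-like polarizable continuum model of acetonitrile is 3.6 kcal/mol higher than counted from the separated molecules. One caution: in a basis of this size each partner borrows the other's basis functions once the two are close, which lowers the complex and the transition state by a few kcal/mol against the separated molecules (basis-set superposition).

Last comes where the step leads. The step has a reaction energy of -1.8 kcal/mol in electronic energy between the separate, relaxed molecules of the two sides at ωB97M-V/def2-TZVP//B3LYP-D3(BJ)/ma-def2-SVP (with p functions on hydrogen) in a conductor-like polarizable continuum model of acetonitrile. The path has a reaction energy of -6.2 kcal/mol in electronic energy between the minima at the two ends of the path at ωB97M-V/def2-TZVP//B3LYP-D3(BJ)/ma-def2-SVP (with p functions on hydrogen) in a conductor-like polarizable continuum model of acetonitrile. That path also has a reaction energy of -9.6 kcal/mol in electronic energy between the minima at the two ends of the path at B3LYP-D3(BJ)/ma-def2-SVP (with p functions on hydrogen) in a conductor-like polarizable continuum model of acetonitrile. The blind forecast of 12.0 kcal/mol for the reaction energy in electronic energy between the separate, relaxed molecules of the two sides at ωB97M-V/def2-TZVP//B3LYP-D3(BJ)/ma-def2-SVP (with p functions on hydrogen) in a conductor-like polarizable continuum model of acetonitrile was 13.8 kcal/mol too high.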